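Let us start from what is drawn on the board. The reactant is `C=[C:2](C)[NH:7][C:5](=O)[N:1](C)O`. N7 carries one hydrogen and sits between two carbons: C2, which belongs to the alkene and also bears a methyl group, and C5, the carbonyl carbon. On the other side of C5 stands N1, and N1 carries a methyl group and a hydroxyl group. So C5 has an oxygen and two nitrogens around it, and C2 has a methylene end, a methyl group and N7.

Now the products, `C=[C:2](C)[N:1](C)O` and `O=[C:5]=[NH:7]`. N1 has left the carbonyl carbon and is now attached to the alkene carbon. In bonds: N1-C2 forms, while N7-C2 breaks and N1-C5 breaks. N7-C5 stays and rises to a double bond as the small fragment departs with its oxygen and its hydrogen. The four reacting atoms N1, C2, N7 and C5 make a ring of four atoms at the saddle point.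

We have one set of optimised structures for this step: the saddle point and the minima on both sides of it, all located at one level. Every other level is a single point on those structures. Before any energy goes on the board we fix the convention: the level is B3LYP-D3(BJ)/def2-SVP in the gas phase and the energies are given in electronic energy, unless something else is named; a barrier is counted from the minimum at the reactant end of the path.

What we want to know is this. How high is the barrier for this exchange? And how far does that number depend on the level that we name beside it?

We take the shifts before the barriers. We begin with the geometry's own level and what one term in it contributes: at B3LYP-D3(BJ)/def2-SVP, in electronic energy, the D3(BJ) dispersion term lowers the barrier, counted from the minimum at the reactant end of the path, by 1.8 kcal/mol. Now we turn to the two remaining levels. For one of them, set against B3LYP-D3(BJ)/def2-SVP, M06-2X/def2-TZVP//B3LYP-D3(BJ)/def2-SVP moves the barrier, counted from the minimum at the reactant end of the path, by 0.3 kcal/mol, which counts as about the same, both in electronic energy in the gas phase. For the other, set against B3LYP-D3(BJ)/def2-SVP, ωB97M-V/def2-TZVP//B3LYP-D3(BJ)/def2-SVP lowers the barrier, counted from the minimum at the reactant end of the path, by 1.5 kcal/mol, both in electronic energy in the gas phase.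

How much energy separates the two ends of the path? At the geometry's own level we write down a reaction energy of 11.7 kcal/mol in electronic energy between the minima at the two ends of the path at B3LYP-D3(BJ)/def2-SVP in the gas phase. Leaving the dispersion term out, we have a reaction energy of 11.9 kcal/mol in electronic energy between the minima at the two ends of the path at B3LYP/def2-SVP//B3LYP-D3(BJ)/def2-SVP in the gas phase. The next entry is a reaction energy of 9.2 kcal/mol in electronic energy between the minima at the two ends of the path at M06-2X/def2-TZVP//B3LYP-D3(BJ)/def2-SVP in the gas phase, and beside it a reaction energy of 9.6 kcal/mol in electronic energy between the minima at the two ends of the path at ωB97M-V/def2-TZVP//B3LYP-D3(BJ)/def2-SVP in the gas phase.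

That leaves the barriers themselves, which we put in one row on the board: with the saddle point and the minima on both sides kept as optimised at B3LYP-D3(BJ)/def2-SVP, the barrier in electronic energy above the minimum at the reactant end of the path in the gas phase comes to 57.8 kcal/mol at B3LYP-D3(BJ)/def2-SVP, 59.6 kcal/mol at B3LYP/def2-SVP, 58.2 kcal/mol at M06-2X/def2-TZVP and 56.3 kcal/mol at ωB97M-V/def2-TZVP.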